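`[Au+:3]<-1(<-[C:4](C)#[C:5]1c1cc(C(Oc2cncc(c2)Cl)=O)ccc1[NH2:1])<-[C:2]1N(c2c(cccc2C(C)C)C(C)C)C=CN1c1c(C(C)C)cccc1C(C)C`

My organic partner is an aryl alkyne, C4-C5, held side-on by Au3. A methyl group sits on C4, and the aryl ring sits on C5. I write the step down. `[Au+:3]<-1(<-[C:4](C)#[C:5]1c1cc(C(Oc2cncc(c2)Cl)=O)ccc1[NH2:1])<-[C:2]1N(c2c(cccc2C(C)C)C(C)C)C=CN1c1c(C(C)C)cccc1C(C)C>>[Au:3](<-[C:2]1N(c2c(C(C)C)cccc2C(C)C)C=CN1c1c(C(C)C)cccc1C(C)C)[C:5]1c2c(ccc(C(=O)Oc3cc(cnc3)Cl)c2)[NH2+:1][C:4]=1C`. The step is the attack of an ortho heteroatom on an aryl alkyne bound to gold. The amino group, N1, sits on the ring carbon beside the one that carries C5. Para to N1 I find an ester of a chloropyridinol. In the starting complex Au3 holds a bis(diisopropylphenyl) imidazolylidene carbene. That carbene stays on Au3 through the step. The origin of both geometries and energies is OrbMol v2 (a neural network potential). I read the labels again. By the drawing, C4-N1 forms, and Au3-C4 breaks. After the step a new ring runs through N1, C4, C5 and the aryl carbons that carry C5 and N1. Au3 then holds C5 and the carbene. N1 keeps its hydrogens. The drawing leaves me questions. How far apart are C4 and N1 at the saddle? How far has Au3 left C4 by then? What becomes of the alkyne? Is the line through Au3 straight at the end? Does the end lie above or below the start, and how much climbing lies between? I walk the three points now. C4-N1 goes from 2.28 Å at the transition state to 1.52 Å after the step. Au3-C4 is 2.24 Å before the step, 2.76 Å in the transition structure and 3.07 Å after the step. Before the step Au3-C5 is 2.25 Å, at the transition state 2.08 Å, after the step 2.04 Å. C5-C4 is 1.23 Å before the step, 1.26 Å in the transition structure and 1.33 Å after the step. At the saddle point the angle Au3-C5-C4 comes to 108°; it is 74° before the step and 129° after the step. The angle C2-Au3-C5 runs from 175° in the transition state to 177° after the step. Now I turn to the energies. OrbMol v2 aims to copy ωB97M-V/def2-TZVPD, and a small network trained at that level on like steps corrected its electronic energies. The whole bears one positive charge, with no counterion. Barriers count from the starting form, in gas-phase electronic energy. The step costs a 17.6 kcal/mol barrier. The barrier is that of one initial conformer. The second minimum sits 1.3 kcal/mol below the first. The electronic energies hold no zero-point energy.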